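Which bonds have to be made and broken in `NC(=O)[CH:3]=[CH2:9].N#Cc1ccc([C:6](=[O:1])[O:7][OH:4])cc1>>NC(=O)[C@H:3]1[CH2:9][O:4]1.N#Cc1ccc([C:6]([OH:1])=[O:7])cc1`? Reading the labels across the arrow, C9-O4 and C3-O4 form, and O4-O7 breaks, so O4 leaves the peroxy chain of `N#Cc1ccc([C:6](=[O:1])[O:7][OH:4])cc1` and ends up bonded to both carbons of the double bond in `[CH2:9]=[CH:3]C(N)=O`. H4 changes partner too: O4-H4 breaks and H4-O1 forms. That makes three bonds that form and two that break. In the drawing, C9-C3 drops to a single bond, C6-O1 drops to a single bond, and O7-C6 rises to a double bond. The cyano group and the carbonyl group on C3 stand unchanged on both sides. As drawn, from left to right, this step is an epoxidation of an alkene by a peracid (the Prilezhaev reaction).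

At which level was the saddle point of this step found? The saddle point and the minima on both sides were optimised at B3LYP-D3(BJ)/def2-SVP in gas phase, and in the transition state the carbonyl group on C3 is s-trans to the reacting C9-C3 double bond. Every other level here is a single point on those geometries. Energies are given in electronic energy at B3LYP-D3(BJ)/def2-SVP in the gas phase and a barrier is counted from the separated molecules, unless something else is named.

What, then, does a change of level do to the barrier while the structures stay as they are? Two levels are open, and each has to be asked about separately. The first to take is B3LYP/def2-SVP, whose name shares its functional and its basis set with the geometry's own. For this one, with B3LYP-D3(BJ)/def2-SVP as the reference, B3LYP/def2-SVP//B3LYP-D3(BJ)/def2-SVP gives a barrier, counted from the separated molecules, that is 3.9 kcal/mol higher, in electronic energy in the gas phase.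

And the second level, which carries another functional and another basis set? Here, with B3LYP-D3(BJ)/def2-SVP as the reference, PBE0-D3(BJ)/def2-TZVP//B3LYP-D3(BJ)/def2-SVP gives a barrier, counted from the separated molecules, that is 5.0 kcal/mol higher, in electronic energy in the gas phase.

How high is the barrier itself, then, in each case? The reference point for this saddle point is a barrier that comes to 12.2 kcal/mol above the separated molecules, in electronic energy at B3LYP-D3(BJ)/def2-SVP in the gas phase. Next comes a barrier that comes to 16.1 kcal/mol above the separated molecules, in electronic energy at B3LYP/def2-SVP//B3LYP-D3(BJ)/def2-SVP in the gas phase. The third figure is a barrier that comes to 17.2 kcal/mol above the separated molecules, in electronic energy at PBE0-D3(BJ)/def2-TZVP//B3LYP-D3(BJ)/def2-SVP in the gas phase.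

One question remains for these same structures: where do the molecules on the right of the arrow lie against those on the left? The calculation opens with a reaction energy of -49.6 kcal/mol between the separate, relaxed molecules of the two sides, in electronic energy at B3LYP-D3(BJ)/def2-SVP in the gas phase. Beside it stands a reaction energy of -49.6 kcal/mol between the separate, relaxed molecules of the two sides, in electronic energy at B3LYP/def2-SVP//B3LYP-D3(BJ)/def2-SVP in the gas phase. The third figure for the step is a reaction energy of -52.5 kcal/mol between the separate, relaxed molecules of the two sides, in electronic energy at PBE0-D3(BJ)/def2-TZVP//B3LYP-D3(BJ)/def2-SVP in the gas phase.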